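`N#Cc1cc(S(=O)(=O)Nc2nccs2)ccc1[O:7][c:3]1ccc(F)[cH:2][c:9]1-[n:4]1[c:5]([CH3:1])cc[n:6]1`
`CC[O:16][c:15]1cc(Cl)c[cH:18][c:14]1-[c:17]1[o:10]nc(C(=O)N[C@@H]2CCC[C@H](O)C2)[c:11]1[CH3:13]`

A: The moving part is N4-C9 in `N#Cc1cc(S(=O)(=O)Nc2nccs2)ccc1[O:7][c:3]1ccc(F)[cH:2][c:9]1-[n:4]1[c:5]([CH3:1])cc[n:6]1`, case A, and C14-C17 in `CC[O:16][c:15]1cc(Cl)c[cH:18][c:14]1-[c:17]1[o:10]nc(C(=O)N[C@@H]2CCC[C@H](O)C2)[c:11]1[CH3:13]`, case B.

B: Each shows the passage of two joined aromatic rings through a common plane.

A: Both axes join a six-membered carbon ring to a five-membered aromatic ring. The axis of case A ends on ring nitrogen N4, and N4 is bonded to N6 inside the five-membered ring. The axis of case B ends on carbon C17, and that five-membered ring holds O10 bonded to a nitrogen.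

B: Where do the numbers come from?

A: The neural network potential OrbMol v2 provided both energies and geometries.

B: Then read me the neighbours. What flanks each axis?

A: Next to the axis of case A, C5 bears a methyl group, N6 is bare, C3 bears an ether oxygen and C2 bears a hydrogen. Around C14-C17 of case B, C15 bears an ether oxygen, C18 bears a hydrogen, C11 bears a methyl group and O10 is bare.

B: Let us walk case A across. Which atoms pair up as the rings pass?

A: At the top of the barrier C5 of case A faces C2 and N6 faces C3.

B: And the ring planes?

A: The angle between the two ring planes of case A goes from about 65° in the starting form to 1° at the top of the barrier and to about 75° in the final form. At the top of the barrier the dihedral angle C5-N4-C9-C3 of case A comes to 179°.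

B: What meets at the pinch?

A: At the top of the barrier, where C5 of case A meets C2, H1···H2 is down to 2.03 Å. Where N6 of case A passes C3, the nearest approach is N6···O7 at 2.65 Å.

B: And the bonds at the axis?

A: N4-C9 of case A stays at 1.42 Å throughout. The angle C5-N4-C9 of case A goes from 128° in the starting form to 131° at the top of the barrier and to 126° in the final form.

B: What does the crossing cost?

A: The scale is gas-phase electronic energy, from the starting form.

B: Then the computation returns a barrier of 10.8 kcal/mol for case A.

A: Each barrier comes from one starting conformer only.

B: And the far side?

A: The end of case A lies 1.7 kcal/mol above the start. That leaves a return barrier of case A of 9.1 kcal/mol.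

B: Now case B, the same walk. Which atoms pair up, and how do the rings turn?

A: At the top of the barrier C15 of case B faces O10 and C18 faces C11. In the starting form the twist of one ring against the other of case B is about 55°, at the top of the barrier 0°, in the final form about 55°.

B: What meets on each flank?

A: Where C15 of case B passes O10, the nearest approach is O16···O10 at 2.53 Å. Where C18 of case B passes C11, the nearest approach is H18···H13 at 2.12 Å.

B: And the bonds at the axis?

A: C14-C17 of case B keeps the value 1.47 Å from start to end. The angle C18-C14-C17 of case B reads 119° at the top of the barrier, against 120° in the starting form and 120° in the final form.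

B: What does this crossing cost, and where does it end?

A: The walk takes a climb of 3.9 kcal/mol to the saddle point for case B. The end minus the start of case B comes to 0.2 kcal/mol, and the two count as level.

B: Side by side?

A: Case A has the higher barrier, 6.9 kcal/mol above that of case B.

B: Now look at the far ends of the drawings.

A: The molecules differ in more than the groups beside the axis.

B: Case A has a cyano group and a sulfonamide bearing a thiazole ring, both on a second benzene ring beyond the ether oxygen. Case B has a chlorine on its benzene ring, and its five-membered ring carries an amide to a cyclohexane ring with a hydroxyl group.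

A: The potential mimics ωB97M-V with def2-TZVPD.

B: And the route we walked in each case?

A: Each molecule has a single located saddle point here, and others may exist.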